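`C[C:5](=[S:3])[O:8][c:1]1ccccc1-c1ccc(F)cc1>>C[C:5]([S:3][c:1]1ccccc1-c1ccc(F)cc1)=[O:8]`

`C[C:5](=[S:3])[O:8][c:1]1ccccc1Oc1ccccc1>>C[C:5]([S:3][c:1]1ccccc1Oc1ccccc1)=[O:8]`

The pair shown is made of two reactions of a single class: each time, from left to right as drawn, a 1,3 shift of an aryl group from oxygen to sulfur in O-aryl thiono compounds.

Both reactions share the same working end: a benzene ring with a chain running from its carbon C1 through O8 to C5, and a methyl group on C5. On the left-hand side of the 4-fluorophenyl member and of the phenoxy member, C1 carries O8, O8 is singly bonded to C5, and C5 is double-bonded to the sulfur S3, which has no bond to the ring. On the right-hand side of each, C1 carries S3, S3 is singly bonded to C5, and O8 is a carbonyl oxygen on C5 with no bond to the ring.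

Comparing the two sides gives the same list of changes for both members. The C1-S3 bond forms and the C1-O8 bond breaks. O8-C5 rises to a double bond, and C5-S3 drops to a single bond.

The one group that is changed sits on the ring carbon next to C1. In the 4-fluorophenyl member, that carbon is joined directly to a second benzene ring, which has fluorine opposite the link. In the phenoxy member, that carbon carries a phenoxy group, joined through its own oxygen, an atom separate from O8. On both sides of both reactions, the group stands next to C1 and on none of O8, C5 or S3.

The four reaction energies are computed at B3LYP-D3(BJ)/def2-SVP for the gas phase; for both members the reaction energy is taken between the reactant and the product, each at its lowest located minimum, right-hand side less left-hand side; the structures of reactants and products were optimised once, at B3LYP-D3(BJ)/def2-SVP, and their harmonic frequencies come from that level too; which member has the lower, that is the more negative, reaction energy is said only for differences above 1.0 kcal/mol; zero-point correction means adding, for each molecule, the energy that its harmonic vibrations keep at absolute zero.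

In electronic energy the reaction energy of the 4-fluorophenyl member is -10.0 kcal/mol and that of the phenoxy member -11.9 kcal/mol; the two differ by 1.9 kcal/mol, with the phenoxy member the lower.

The 4-fluorophenyl member has a reaction energy of -10.7 kcal/mol in the zero-point-corrected energy, the phenoxy member one of -12.6 kcal/mol: the phenoxy member is lower in reaction energy by 1.9 kcal/mol.

On paper, the phenoxy member's reaction forwards and the 4-fluorophenyl member's backwards add up to an exchange, whose energy is the phenoxy member's reaction energy less the 4-fluorophenyl member's.

From electronic energy to the zero-point-corrected energy, -0.7 kcal/mol is the shift of the 4-fluorophenyl member's reaction energy and -0.7 kcal/mol that of the phenoxy member's: the difference stays at -1.9 kcal/mol, the same to the tenth.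

From 145 reactions of this class 160 pairs were formed and counted: 0.1 kcal/mol is the median size of a difference's change, 0.6 kcal/mol that of a reaction energy's shift; in eight pairs out of ten the change is 0.1 kcal/mol or less; a lower member can be named in electronic energy in 60 pairs: in the zero-point-corrected energy the same member is lower in 57, the other in none, and the call is too close in 3; this pair was itself counted for the class.

For one more pair from the class, carry the difference in electronic energy over unchanged; eight times out of ten the difference in the zero-point-corrected energy lies within 0.1 kcal/mol of that; the ranking is kept in 57 of 60 ranked pairs; for a single reaction energy the median shift is 0.6 kcal/mol: at least twice a difference's 0.1 kcal/mol; the counts compare one setting with the other and give no verdict on the harmonic treatment.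

The rule holds exactly here: the difference is the same to the tenth at both settings; and the phenoxy member keeps the lower reaction energy from electronic energy to the zero-point-corrected energy.

How often such an estimate holds was counted on some computed cases of the class; for further cases it may hold less often.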